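Selenium in `CC(=O)c1ccc([Se:5]C)cc1`, labelled Se5, carries two carbon groups: a methyl group and an aromatic ring, and that ring bears an acetyl group para to Se5. Its partner is peracetic acid, `C[C:9](=[O:2])[O:8][OH:3]`. There a methyl group sits on C9, O2 is double-bonded to C9, O8 is single-bonded to C9, O3 is joined to O8 in the peroxide link, and H3 sits on O3 at the end of the chain. The reaction as drawn is `CC(=O)c1ccc([Se:5]C)cc1.C[C:9](=[O:2])[O:8][OH:3]>>CC(=O)c1ccc([Se@:5](C)=[O:3])cc1.C[C:9]([OH:2])=[O:8]`. The step drawn here, read from left to right, is an oxidation of a selenide to the selenoxide by a peracid.

Two molecules stand on the product side. One is the selenoxide, `CC(=O)c1ccc([Se@:5](C)=[O:3])cc1`, with O3 double-bonded to Se5 and no formal charge drawn on either atom. The selenium atom has two bonded neighbours on the left of the arrow and three on the right, and the product is drawn with a stereo mark at Se5, giving one definite hand at that centre. The other molecule is acetic acid, `C[C:9]([OH:2])=[O:8]`. O3 passes from O8 to Se5: O3-O8 breaks and Se5-O3 forms. H3 passes from O3 to O2: O3-H3 breaks and H3-O2 forms. At the acid carbon, C9-O2 drops to a single bond and O8-C9 rises to a double bond. O8, a peroxide oxygen on the left, is the carbonyl oxygen of the acid on the right, and O2 is its hydroxyl oxygen.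

The energies are electronic, in the gas phase; reaction energies are differences between the separate, relaxed molecules of the two sides; both levels are run on one set of geometries, from B3LYP-D3(BJ)/def2-SVP. This step's reaction energy reads -22.3 kcal/mol at B3LYP/def2-SVP and -23.3 kcal/mol at B3LYP-D3(BJ)/def2-SVP; the shift is -1.0 kcal/mol. In this class, with 47 steps counted, the median shift is -1.1 kcal/mol and eight of ten fall between -1.8 kcal/mol and -0.9 kcal/mol; among those counted, this step lies inside that span. Given a further step of the class, take 1.1 kcal/mol off its reaction energy at B3LYP/def2-SVP to estimate the one at B3LYP-D3(BJ)/def2-SVP, usually to within 0.7 kcal/mol, as far as that span reaches from the median; that margin is on the change of level alone; in this class the margin exceeds half of the median shift (0.7 kcal/mol against 1.1 kcal/mol): eight of ten counted steps shift the same way, by anything from -1.8 kcal/mol to -0.9 kcal/mol, so the rule gives the direction rather than the size. On this step: -22.3 kcal/mol less 1.1 kcal/mol gives -23.4 kcal/mol, against -23.3 kcal/mol at B3LYP-D3(BJ)/def2-SVP; the difference, 0.1 kcal/mol, is inside the margin; if the 1.1 kcal/mol is left out, the gap comes to 1.0 kcal/mol.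

How often such an estimate holds was counted on some computed cases of the class; for further cases it may hold less often.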